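`C[C:6]#[N+:8][CH-:3][C:4](Oc1ccccc1)=[CH2:5]>>C[C:6]1=[N:8][CH:3]=[C:4](Oc2ccccc2)[CH2:5]1`

`C[C:6]#[N+:8][CH-:3][C:4](C1OCCO1)=[CH2:5]>>C[C:6]1=[N:8][CH:3]=[C:4](C2OCCO2)[CH2:5]1`

Each of the two reactions drawn here, read from left to right, is a 1,5-electrocyclisation of a C-vinyl nitrile ylide.

Both members share one chain of atoms, and the two drawings are identical along it. A methyl group sits on C6, and C6 is triply bonded to N8, which carries a formal positive charge. N8 is joined to C3, which carries a formal negative charge and one hydrogen. C3 is joined to C4, and C4 is doubly bonded to the methylene end, C5. The one new bond is C6-C5, which joins the two ends of this chain; no bond breaks. C4-C5 drops to a single bond and C3-C4 rises to a double bond, while C6-N8, triple on the left, is double on the right. The one group that is changed stands on C4. The phenoxy member has a phenyl ring attached there through oxygen; the 1,3-dioxolan-2-yl member has a saturated ring attached there through the ring carbon between its two oxygens. C4 forms no new bond itself and is the neighbour of C5, one end of the new bond. Each product is an uncharged five-membered ring containing one nitrogen, with the methyl group and the varied group as its substituents.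

At 1.0 kcal/mol or less a gap counts as too close to call; both kinds of energy rest on the geometries computed at B3LYP-D3(BJ)/def2-SVP, and the harmonic frequencies are computed there too; both members' barriers are counted from the reactant at its lowest located minimum; the numbers compared are barriers at B3LYP-D3(BJ)/def2-SVP in the gas phase; a free energy here means 298.15 K and an ideal gas at 1 atm for every molecule.

The barriers in electronic energy are 13.6 kcal/mol for the phenoxy member and 12.8 kcal/mol for the 1,3-dioxolan-2-yl member; at 0.8 kcal/mol apart the two are too close to call.

The phenoxy member comes to a barrier of 15.0 kcal/mol in free energy, the 1,3-dioxolan-2-yl member to one of 13.3 kcal/mol; between the two lies a gap of 1.7 kcal/mol, the 1,3-dioxolan-2-yl member being the lower.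

Between electronic energy and free energy the two barriers move by +1.4 kcal/mol (the phenoxy member) and +0.5 kcal/mol (the 1,3-dioxolan-2-yl member); the 1,3-dioxolan-2-yl member's barrier less the phenoxy member's makes a gap of -0.8 kcal/mol before the change and of -1.7 kcal/mol after, a move of 0.9 kcal/mol.

With 112 pairs of 98 reactions of this class counted, a gap moves by 0.4 kcal/mol in the median where a barrier moves by 0.8 kcal/mol (sizes alone), and by 1.1 kcal/mol or less in eight pairs of ten; where the gap is called in electronic energy, in 57 pairs, the order holds in free energy in 43, turns in 1 and is too close to call in 13; this pair is one of those counted.

When a further pair of the class is taken up, the gap in electronic energy stands for the gap in free energy, give or take 1.1 kcal/mol in eight cases of ten; a single barrier is another matter: its median move, 0.8 kcal/mol, is at least twice the gap's, 0.4 kcal/mol; what is counted is how the change of the kind of energy carries through a pair, not the error of the harmonic treatment.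

For this pair the gap's move is 0.9 kcal/mol: within the 1.1 kcal/mol of eight in ten; the order of the two is too close to call in electronic energy and called in free energy, with the 1,3-dioxolan-2-yl member the lower.

How often such an estimate holds was counted on some computed cases of the class; for further cases it may hold less often.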